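Three bonds have to be made or broken in `N[N:3]([CH:8]=O)[CH2:6][OH:1]>>N[N:3]=[CH2:6].O=[CH:8][OH:1]`: C8-O1 forms, N3-C8 breaks and C6-O1 breaks. The steps of one class all share one pattern of changing bonds between the same elements; in this step a carbon-oxygen bond forms, a carbon-nitrogen bond breaks, a carbon-oxygen bond breaks and a carbon-nitrogen single bond becomes a double bond; the members are steps that start from one molecule, taken from two public data sets and computed anew. The sorting looks at the changing bonds and at which of them share an atom, at nothing beyond in the molecule; the members hold up to 10 non-hydrogen atoms. The reactant is one open-chain molecule, a hydrazine derivative in which N3 carries three groups and no hydrogen. The first group is an amino group, joined to N3 by a nitrogen-nitrogen single bond. The second is a formyl group: C8 bears one hydrogen and a doubly bonded oxygen. The third is a hydroxymethyl group: C6 bears two hydrogens and O1, and O1 bears one hydrogen. The drawing holds no ring and no formal charge. O1 and C8 are linked through the chain O1, C6, N3, C8. C6-O1 and N3-C8 are the two outer links of that chain, and C6-N3 is its inner link. The new bond C8-O1 joins the two ends of the chain, and at the saddle point the reacting atoms O1, C8, N3 and C6 form a ring of four atoms. Two molecules result. In one, the hydrazone of formaldehyde, C6-N3 rises to a double bond, which makes C6 a methylene end. The other is formic acid, where C8 now bears O1 as a hydroxyl group beside its carbonyl oxygen. The two barriers told here count from the minimum at the reactant end of the path; in this class one molecule passes through the saddle point; all at B3LYP-D3(BJ)/def2-SVP, geometries and harmonic frequencies too, as an ideal gas at 298.15 K and 1 atm. To reach a free energy of activation the electronic barrier is corrected for zero-point energy, for thermal enthalpy and, through minus the temperature times its change, for entropy. This step's barrier: 62.1 kcal/mol in electronic energy, 60.8 kcal/mol in free energy; the correction is -1.3 kcal/mol. 134 steps of the class are counted: their median correction is -2.9 kcal/mol, and four of five run from -4.4 kcal/mol to -1.5 kcal/mol; this step's correction lies over that range. For a further step of the class: its electronic barrier less 2.9 kcal/mol, margin 1.5 kcal/mol: enough in at least four of five counted steps. Tried on this step: 62.1 kcal/mol with 2.9 kcal/mol taken off comes to 59.2 kcal/mol; the calculation gives 60.8 kcal/mol: 1.6 kcal/mol off, outside the margin.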